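Start at the reactant end of the path, with the reaction as drawn: `C[N:6]([C:9](N)=O)/[CH:5]=[N:1]/O>>C/[N:6]=[CH:5]/[N:1](O)[C:9](N)=O`. Check the left side atom by atom. N6 carries a methyl group, C5 and the carbonyl carbon C9. C9 also bears an amino group and its oxygen. C5 holds one hydrogen and is doubly bonded to N1, and N1 bears a hydroxyl group. Now check the right side. N6 keeps its methyl group and is doubly bonded to C5. N1 keeps its hydroxyl group and now holds C9 as well. The amino group and the oxygen stay on C9 on both sides.

Read against each other, the two sides demand four changes. C9-N1 forms, and N6-C9 breaks. N6-C5 rises to a double bond, and C5-N1 drops to a single bond. N6 and N1 are both joined to C5, so the carbonyl carbon moves between two neighbours of one atom, and the reacting atoms C9, N6, C5 and N1 form a ring of four atoms at the transition state.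

The drawing gives the two ends only; distances and energies have to come from the calculation, and its terms need fixing. By bond order is meant the Wiberg bond order in the IAO basis. Unless something else is named, an energy here is an electronic energy at B3LYP-D3(BJ)/def2-SVP in the gas phase, and a barrier is counted from the minimum at the reactant end of the path.

Where, then, does the transition state lie? The transition state lies at 45% of the stretch of the path in which the bonds change, and judged by how far the bond changes have come, the transition state is central. Stand at C9 there: how long are its bonds to N6 and N1, and what are their bond orders? 45% into the stretch of the path in which the bonds change, the electronic energy at B3LYP-D3(BJ)/def2-SVP in the gas phase stands at 53.8 kcal/mol above the minimum at the reactant end of the path; C9-N1 is 1.78 Å long (bond order 0.52), N6-C9 is 1.80 Å long (0.49). How high is that climb, really? The climb comes out as a barrier in electronic energy above the minimum at the reactant end of the path at B3LYP-D3(BJ)/def2-SVP in the gas phase that comes to 53.8 kcal/mol. Beside it stands a barrier in electronic energy above the minimum at the reactant end of the path at ωB97M-V/def2-TZVP//B3LYP-D3(BJ)/def2-SVP in the gas phase that comes to 52.3 kcal/mol.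

Are two separate events hiding in this, with N6-C9 breaking and C9-N1 forming one after the other? Along the path N6-C9 and C9-N1 change together, and the path has a single stage. A sceptic checks each bond on its own. N6-C9 is half changed at 44% of the stretch of the path in which the bonds change, and C9-N1 is half changed at 45% of that stretch.

Further on, what is left between N6 and C9, and what has become of C9-N1? 75% into the stretch of the path in which the bonds change, the electronic energy at B3LYP-D3(BJ)/def2-SVP in the gas phase stands at 31.4 kcal/mol above the minimum at the reactant end of the path; C9-N1 is 1.48 Å long (bond order 0.89), N6-C9 is 2.37 Å long (0.04). At 75% of that stretch the path is not yet at its end: the energy there lies 15.4 kcal/mol above the minimum at the product end of the path. The calculation gives a 16.0 kcal/mol reaction energy in electronic energy between the minima at the two ends of the path at B3LYP-D3(BJ)/def2-SVP in the gas phase.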